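`O[C@@H]1C[CH2:8][CH:4]=[C:5]1[CH3:6]`

Let us start with the ring of six reacting atoms at the saddle point, and walk round it: H6, C6, C5, C4, C8, H8, and back to H6. We draw the starting alcohol as `O[C@@H]1C[CH2:8][CH:4]=[C:5]1[CH3:6]`. C6 is the methyl carbon on C5, C5 is joined to C4 by the double bond, and C8 is the ring methylene carbon next to C4. H6 sits on C6 and H8 sits on C8.

What must happen for the molecule to give off dihydrogen? C6-H6 breaks. C8-H8 breaks. H6-H8 forms, and that is the whole of `[H][H]`. The carbon chain between the two hydrogens rearranges its double bonds: C6-C5 rises to a double bond, C5-C4 drops to a single bond, and C4-C8 rises to a double bond. What stays is `O[C@@H]1C[CH:8]=[CH:4][C:5]1=[CH2:6]`, with a methylene group outside the carbocycle and a second double bond inside it. The carbon that bears the hydroxyl group takes no part in the list of changing bonds.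

Now the questions for the board. How high is the saddle point for this loss of dihydrogen? And how does the number differ when we keep the structures and change only the level?

One convention before any energy: the level is B3LYP-D3(BJ)/def2-SVP in the gas phase and the energies are given in electronic energy, unless something else is named; a barrier is counted from the minimum at the reactant end of the path.

For the climb itself, keeping the structures of the saddle point and of the minima on both sides as B3LYP-D3(BJ)/def2-SVP gave them, the barrier in electronic energy above the minimum at the reactant end of the path in the gas phase is 86.3 kcal/mol at B3LYP-D3(BJ)/def2-SVP, 91.5 kcal/mol at M06-2X/def2-TZVP and 91.3 kcal/mol at ωB97M-V/def2-TZVP.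

Across the whole step, the calculation gives a 34.9 kcal/mol reaction energy in electronic energy between the minima at the two ends of the path at B3LYP-D3(BJ)/def2-SVP in the gas phase.

Now we go through the shifts one by one. To begin, set against B3LYP-D3(BJ)/def2-SVP, M06-2X/def2-TZVP//B3LYP-D3(BJ)/def2-SVP raises the barrier, counted from the minimum at the reactant end of the path, by 5.1 kcal/mol, both in electronic energy in the gas phase. For the step as a whole we note a 34.9 kcal/mol reaction energy in electronic energy between the minima at the two ends of the path at M06-2X/def2-TZVP//B3LYP-D3(BJ)/def2-SVP in the gas phase.

Next on the board, set against B3LYP-D3(BJ)/def2-SVP, ωB97M-V/def2-TZVP//B3LYP-D3(BJ)/def2-SVP raises the barrier, counted from the minimum at the reactant end of the path, by 5.0 kcal/mol, both in electronic energy in the gas phase. Between the ends of the path we then write down a 36.2 kcal/mol reaction energy in electronic energy between the minima at the two ends of the path at ωB97M-V/def2-TZVP//B3LYP-D3(BJ)/def2-SVP in the gas phase.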